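`CCC(=O)[N:3]=[S@@:1](CC)[CH2:8][CH3:4]`

Bonds to be made and broken, by label, are H4-N3, H4-C4 and C8-S1 in this reaction: `CCC(=O)[N:3]=[S@@:1](CC)[CH2:8][CH3:4]>>CCC(=O)[NH:3][S:1]CC.[CH2:8]=[CH2:4]`. As drawn, from left to right, this step is a syn elimination of a sulfilimine over five centres, the nitrogen taking the beta hydrogen, giving an alkene and a sulfenamide. The reactant, `CCC(=O)[N:3]=[S:1](CC)[CH2:8][CH3:4]`, has S1 carrying two ethyl groups and a double bond to N3, with no formal charge drawn on either atom. N3 has one further substituent, a propanoyl group, joined through its carbonyl carbon. One of the two ethyl groups on S1 is the reacting one: C8 is its methylene carbon, bonded to S1, and C4 is its methyl carbon, which holds H4. H4 passes from C4 to N3: H4-C4 breaks and H4-N3 forms. C8-S1 breaks as well, which takes C8 off the sulfur. C4-C8 rises to a double bond. The sulfur-nitrogen link is drawn double in the reactant and single in the product. One product, `CC[S:1][NH:3]C(=O)CC`, is the sulfenamide, with S1 bearing a single ethyl group and N3 bearing the propanoyl group. The other, `[CH2:8]=[CH2:4]`, is ethene, built from C4 and C8. A barrier is counted from the reactant at its lowest located minimum; the barriers told here are electronic energies, all at B3LYP-D3(BJ)/def2-SVP; the structures are the gas-phase ones throughout, and a solvent model is laid on them in single-point calculations. In the gas phase this step's barrier is 24.8 kcal/mol; in a conductor-like polarizable continuum model of toluene it is 26.7 kcal/mol: the change of medium shifts the barrier by +1.9 kcal/mol. Among the steps counted for the class, 75 in all, eight of ten shifts lie from +0.7 kcal/mol to +2.5 kcal/mol, around a median of +1.7 kcal/mol; this step belongs to those counted and lies within that span. Turning to a further step of this class, its barrier in the gas phase plus 1.7 kcal/mol stands for the one in the conductor-like model of toluene, the margin being 1.0 kcal/mol, the span's greatest distance from the median; that margin is on the change of medium alone; with 1.0 kcal/mol of margin on 1.7 kcal/mol, eight cases of ten share the sign of the shift, while its size runs from +0.7 kcal/mol to +2.5 kcal/mol. For the step at hand, 24.8 kcal/mol plus 1.7 kcal/mol gives 26.5 kcal/mol, while the conductor-like model of toluene gives 26.7 kcal/mol, and that leaves 0.2 kcal/mol, inside the margin; the barrier in the gas phase, left as it is, lies 1.9 kcal/mol from the value computed in the conductor-like model of toluene. On the same geometries the more reliable ωB97M-V/def2-TZVP gives this step a gas-phase barrier of 35.8 kcal/mol.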